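`C[C:8](=[CH:5][CH-:3][N+:6](c1ccccc1Cl)=[CH2:10])[CH3:7]>>C[C:8](/[CH:5]=[CH:3]\[N:6](c1ccccc1Cl)[CH3:10])=[CH2:7]`

`C[C:8](=[CH:5][CH-:3][N+:6](c1ccc([N+](=O)[O-])cc1)=[CH2:10])[CH3:7]>>C[C:8](/[CH:5]=[CH:3]\[N:6](c1ccc([N+](=O)[O-])cc1)[CH3:10])=[CH2:7]`

The two reactions drawn here belong to one class: read from left to right, each is a [1,6] shift of hydrogen from a methyl group, cis to the dipole on the far carbon of the vinyl group, to the methylene end of a vinyl azomethine ylide, giving an N-methyl-1-aminodiene.

The single change between the two structures is the aryl group on N6: the 2-chlorophenyl member carries a 2-chlorophenyl ring there, the 4-nitrophenyl member a 4-nitrophenyl ring. The rest of the two reactants is drawn alike. Each reactant is a vinyl azomethine ylide. N6 bears the formal positive charge and is double-bonded to the methylene carbon C10; it is also bonded to C3, which bears the formal negative charge. C3 is joined to C5, and C5 is double-bonded to C8, which carries two methyl groups, one of them C7. In both members H7 passes from C7 to C10: H7-C10 forms and H7-C7 breaks. Along the chain, C7-C8 rises to a double bond, C5-C3 rises to a double bond, C8-C5 drops to a single bond and N6-C10 drops to a single bond. The changed group is bonded to N6, the atom next to C10, which gains H7. In the 2-chlorophenyl ring the chlorine atom stands on the carbon adjacent to the ring carbon bonded to N6; in the 4-nitrophenyl ring the nitro group stands on the carbon opposite that ring carbon. Each product is a neutral aminodiene: C10 is now a methyl group on N6, and the diene C7, C8, C5, C3 is bonded to N6 through C3 and keeps one methyl group on C8.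

The barriers are given in electronic energy, in the gas phase; a gap is called only where it is larger than 1.0 kcal/mol; the geometries come from B3LYP-D3(BJ)/def2-SVP for both levels; a barrier means, for both members, the height above the reactant at its lowest located minimum. At B3LYP-D3(BJ)/def2-SVP, the 2-chlorophenyl member has a barrier of 5.1 kcal/mol and the 4-nitrophenyl member one of 3.6 kcal/mol; between the two lies a gap of 1.5 kcal/mol, the 4-nitrophenyl member being the lower. The barriers at B3LYP-D3(BJ)/def2-TZVP are 7.9 kcal/mol for the 2-chlorophenyl member and 5.8 kcal/mol for the 4-nitrophenyl member, a gap of 2.1 kcal/mol with the 4-nitrophenyl member as the lower. The 2-chlorophenyl member's barrier moves by +2.8 kcal/mol from B3LYP-D3(BJ)/def2-SVP to B3LYP-D3(BJ)/def2-TZVP, the 4-nitrophenyl member's by +2.2 kcal/mol; with its sign, as the 4-nitrophenyl member's barrier less the 2-chlorophenyl member's, the gap reads -1.5 kcal/mol and then -2.1 kcal/mol: a move of 0.6 kcal/mol. Across 41 counted pairs of 49 reactions in this class, the sizes of the moves have these medians: 2.2 kcal/mol for a barrier, 0.2 kcal/mol for a gap; for eight of ten gaps the move is 0.4 kcal/mol or less; 23 of the pairs have a gap that is called at B3LYP-D3(BJ)/def2-SVP: at B3LYP-D3(BJ)/def2-TZVP the order is kept in 21 of these, turned round in none and too close to call in 2; the count takes in this pair too. As for a further pair of this class, carry the gap over from B3LYP-D3(BJ)/def2-SVP to B3LYP-D3(BJ)/def2-TZVP unchanged and allow 0.4 kcal/mol, which covers eight cases of ten; a single barrier is another matter: its median move, 2.2 kcal/mol, is at least twice the gap's, 0.2 kcal/mol; what is counted is what the change of level does to a pair's gap, not the error of either level. Worked on this pair: a move of 0.6 kcal/mol, beyond the allowance of 0.4 kcal/mol; the order of the two holds, with the 4-nitrophenyl member the lower at B3LYP-D3(BJ)/def2-SVP as at B3LYP-D3(BJ)/def2-TZVP.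

How often such an estimate holds was counted on some computed cases of the class; for further cases it may hold less often.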